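The question: starting from `CNC(=O)/[CH:2]=[CH:3]/[O:8][CH2:7][CH:5]=[CH2:6]`, what barrier does the rearrangement meet through a chair and through a boat transition state, and in what do the two transition states differ?

In the labelled structure, C2 carries the methylamide group and is doubly bonded to C3. C3 carries O8, and O8 is joined to the methylene carbon C7. C7 is joined to C5, and C5 is doubly bonded to the methylene end C6. The chain C2, C3, O8, C7, C5, C6 thus holds six atoms with a double bond at each end.

Reading across to the products, C2-C6 forms and O8-C7 breaks. C3-O8 rises to a double bond and C7-C5 rises to a double bond, while C2-C3 drops to a single bond and C5-C6 drops to a single bond. Both paths make and break these very bonds, and the six reacting atoms form a ring at each transition state. The fork lies in the name of that ring: boat on one path, chair on the other, each of them with the amide carbonyl group s-cis to the C2-C3 double bond. The boat path leads to `[CH2:7]=[CH:5][CH2:6][C@H:2]([CH:3]=[O:8])C(=O)NC` and the chair path to `[CH2:7]=[CH:5][CH2:6][C@@H:2]([CH:3]=[O:8])C(=O)NC`. The two products as drawn are mirror images, but each path gives both enantiomers.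

Three questions stand open. How far has each bond come at each transition state? How high is each barrier? And which quantities at the two transition states set the paths apart?

Bond orders are Wiberg bond orders in the IAO basis and charges are IAO charges, at B3LYP-D3(BJ)/def2-SVP. Take the boat path. In the calculation, O8-C7 stands at 60% of its change in bond order at the boat transition state, and at the boat transition state, C2-C6 is less advanced than O8-C7. Now the chair path. There, O8-C7 stands at 55% of its change in bond order at the chair transition state, and O8-C7 is further along than C2-C6 at the chair transition state. Where along the reaction do the two saddle points stand? The transition state is central in both paths.

Now the heights. For the energies, unless something else is named, an energy here is an electronic energy at ωB97M-V/def2-TZVP on geometries from B3LYP-D3(BJ)/def2-SVP in the gas phase, and a barrier is counted from the reactant at its lowest located minimum. Side by side, from the chair path to the boat path the barrier in electronic energy above the reactant at its lowest located minimum at ωB97M-V/def2-TZVP//B3LYP-D3(BJ)/def2-SVP in the gas phase goes up by 5.0 kcal/mol, from 33.0 kcal/mol to 38.0 kcal/mol. On these numbers, the chair path is favoured over the boat path, of the paths computed.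

Which quantities at the two saddle points can be set next to each other? Here, the two paths are about the same in the share of its change in bond order that C2-C6 has made, the charge on C2, the charge on O8, the charge on C7 and the charge on C6, all at the transition state.

What of the two sides of the reaction? For these, the reaction energy in electronic energy between the separate, relaxed molecules of the two sides at ωB97M-V/def2-TZVP//B3LYP-D3(BJ)/def2-SVP in the gas phase on the chair path, -14.8 kcal/mol, and that on the boat path, -14.7 kcal/mol, are about the same. The small gap between them can only come from the conformers computed.

Which barrier does the level that supplied the geometries give on each path? The barrier in electronic energy above the reactant at its lowest located minimum at B3LYP-D3(BJ)/def2-SVP in the gas phase on the chair path, 28.4 kcal/mol, is lower than that on the boat path, 32.3 kcal/mol.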